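`C/[N:3]=[N+:8](\C)[N-:4]C(=O)C(F)(F)F.FC(F)[C:7]#[CH:6]>>C[N:3]1[N:8](C)[N:4](C(=O)C(F)(F)F)[CH:6]=[C:7]1C(F)F`

`C/[N:3]=[N+:8](\C)[N-:4]C1CC1.FC(F)[C:7]#[CH:6]>>C[N:3]1[N:8](C)[N:4](C2CC2)[CH:6]=[C:7]1C(F)F`

Read from left to right, both reactions drawn here are of one class: each is a 1,3-dipolar cycloaddition of an azimine to an alkyne.

The single change between the two structures is the group on N4: a trifluoroacetyl group, bound through its carbonyl carbon, in the trifluoroacetyl member, and a cyclopropyl group, bound through a ring carbon, in the cyclopropyl member. The rest of the drawing is shared. Each azimine is a chain of three nitrogens, each bearing one substituent. N3 carries a methyl group and is double bonded to N8. N8, the central atom, carries a second methyl group and the formal positive charge. N4, singly bonded to N8, carries the formal negative charge. The partner in both members is the same terminal alkyne, whose triple bond joins C6, which bears a hydrogen, to C7, which bears a difluoromethyl group. Two bonds form in both members: N3-C7 joins one end of the nitrogen chain to the substituted alkyne carbon, and N4-C6 joins the other end to the terminal alkyne carbon. N3-N8 drops to a single bond, and C7-C6 drops to a double bond. The varied group sits directly on N4, a reacting atom that takes up the new bond to C6. Each product is a five-membered ring of N3, N8, N4, C6 and C7 that carries no formal charges, and the two products differ by the group on N4 alone.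

One set of geometries, from B3LYP-D3(BJ)/def2-SVP, serves both levels; electronic energy and the gas phase apply to every barrier here; for either member a barrier is the height above the separated molecules; which barrier is the lower is said only for gaps over 1.0 kcal/mol.

At B3LYP/def2-SVP the calculation gives 11.2 kcal/mol for the trifluoroacetyl member and 15.0 kcal/mol for the cyclopropyl member; between the two lies a gap of 3.8 kcal/mol, the trifluoroacetyl member being the lower.

The barriers at B3LYP-D3(BJ)/def2-SVP are 2.7 kcal/mol for the trifluoroacetyl member and 6.7 kcal/mol for the cyclopropyl member; between the two lies a gap of 4.0 kcal/mol, the trifluoroacetyl member being the lower.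

The change from B3LYP/def2-SVP to B3LYP-D3(BJ)/def2-SVP moves the trifluoroacetyl member's barrier by -8.5 kcal/mol and the cyclopropyl member's by -8.3 kcal/mol; the gap between the two, counted as the cyclopropyl member's barrier less the trifluoroacetyl member's, changes from +3.8 kcal/mol to +4.0 kcal/mol, by 0.2 kcal/mol.

For the 354 pairs counted in this class, which 297 reactions make up, 8.6 kcal/mol is the median size of a barrier's move and 0.4 kcal/mol that of a gap's; eight of ten gaps move by 0.8 kcal/mol or less; taken over the 214 pairs whose gap is called at B3LYP/def2-SVP: the same order at B3LYP-D3(BJ)/def2-SVP in 196, the other order in 2, too close to call in 16; the class's count takes in this pair too.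

Should a further pair of this class come up, what the gap is at B3LYP/def2-SVP serves as the estimate at B3LYP-D3(BJ)/def2-SVP, and eight of ten stay within 0.8 kcal/mol of that; the barriers themselves move at least twice as far: 8.6 kcal/mol in the median against 0.4 kcal/mol; these numbers leave aside how near either level comes to the truth.

This pair's own move of the gap, 0.2 kcal/mol, lies within the 0.8 kcal/mol that covers eight cases of ten; the pair's order holds: the trifluoroacetyl member has the lower barrier at B3LYP/def2-SVP and at B3LYP-D3(BJ)/def2-SVP.

How often such an estimate holds was counted on some computed cases of the class; for further cases it may hold less often.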